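A: On the left stand the two partners, on the right the one product: `s1c(ncc1/[CH:5]=[CH:8]/C(NO)=O)N1CCN(CC1)S(=O)(=O)c1cc2ccccc2cc1.[CH:2]1=[CH:9][CH:6]=[CH:1]C1>>c1nc(N2CCN(CC2)S(=O)(=O)c2cc3c(cccc3)cc2)sc1[C@@H:5]1[C@@H:8](C(=O)NO)[C@@H:1]2[CH:6]=[CH:9][C@H:2]1C2`.

B: What is the step?

A: The drawing shows a Diels-Alder reaction.

B: Read the atoms for me.

A: In the substrate, C8 carries the carbonyl group with its nitrogen and hydroxyl, and C5 carries the thiazole ring. That ring bears a piperazine, which is sulfonylated with a naphthyl group. In the cyclopentadiene, a methylene joins C2 and C1. C5-C2 and C8-C1 are the new bonds. C8-C5, C2-C9 and C6-C1 each drop to a single bond, and C9-C6 rises to a double bond.

B: What would somebody have said from the drawings?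

A: The forecaster was shown the structures, the changing bonds, the method and what was asked, but no number. The forecaster judged the alkene to be only moderately activated. It reasoned that the carbonyl on C8 would be a weaker acceptor than that of a ketone or aldehyde. It argued that the amino nitrogen on the thiazole would donate through the ring and the alkene into that carbonyl. That push-pull conjugation was thought to stabilise the reactant and to be partly lost at the saddle point. It expected the contact between the two partners to add to the apparent barrier as well. It therefore expected a barrier above that of a simple acrylate.

B: And the new bonds?

A: The forecaster reasoned that the largest orbital coefficient should lie on C5, the carbon beta to the carbonyl. It expected C2 to bond there first, with C5-C2 as the shorter new bond.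

B: What would temper that?

A: The forecaster argued that C5 would give up some thiazole conjugation as it pyramidalised. It also thought that the ring could stabilise developing character at C5, and that this would favour progress at C8. It expected a modestly asynchronous transition state. It guessed one length for each new bond and one figure for the barrier.

B: What does the calculation rest on?

A: Both energies and geometries were produced by a neural network potential named OrbMol v2. The potential was fitted to ωB97M-V/def2-TZVPD. Geometries and energies both include a correction from a small network taught on similar steps at the potential's target DFT level. Barriers are counted from the complex of both partners, in gas-phase electronic energy.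

B: How high is the climb?

A: The computation finds a 22.2 kcal/mol barrier, and the blind forecast of 20.0 kcal/mol for the barrier turned out 2.2 kcal/mol too low. Only one starting arrangement and conformer of the partners was followed.

B: And the two sides against each other?

A: The step comes with a reaction energy of -24.9 kcal/mol between the path's two minima.

B: Now the bonds at the transition state.

A: GFN2-xTB gave charges and Wiberg bond orders. The old alkene link shows a bond order of 1.39 for C8-C5 at the saddle. The diene ring carries a bond order of 1.45 for C2-C9, a bond order of 1.40 for C9-C6 and a bond order of 1.47 for C6-C1. The new links show a bond order of 0.33 for C5-C2 and a bond order of 0.30 for C8-C1.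

B: For scale, what are the finished bonds?

A: The computed product has C5-C2 of length 1.56 Å at the product end and C8-C1 at 1.56 Å in the path's last minimum.

B: And the lengths at the transition state?

A: The computed structure has a C5-C2 length of 2.16 Å in the transition state. The forecast of 2.16 Å for C5-C2 was right to the printed digit. Its partner bond comes out with C8-C1 of length 2.23 Å in the transition structure. On this bond, the forecast of 2.30 Å for C8-C1 proved 0.07 Å too long. The carbonyl group on the alkene lies away from the diene (exo), and the other approach is not told here.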